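The question is which bonds change in the step `CC[C:9](C)=[C:6]=O.CC[C:2](C)=[C:8]=O>>CC[C@@:9]1(C)[C:6](=O)[C@@:2](C)(CC)[C:8]1=O` and how high its barrier stands. The two reactants are two copies of one ketene, drawn with their labels as `CC[C:9](C)=[C:6]=O` and `CC[C:2](C)=[C:8]=O`. In one copy, C9 carries a methyl group and an ethyl group and has no hydrogen. Next to it stands C6, the central carbon of the ketene, double-bonded to C9 on one side and to an oxygen on the other, with no substituent of its own. The other copy has the same arrangement: C2 carries the methyl group and the ethyl group, and C8 is its central carbon, double-bonded to C2 and to an oxygen. Four carbons are therefore in play, two substituted ends and two central carbons. Each methyl group and each ethyl group stays on the carbon that carries it, and none of their bonds changes.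

The product `CC[C@:9]1(C)[C:8](=O)[C@:2](C)(CC)[C:6]1=O` is a four-membered carbon ring with two carbonyl groups at opposite corners. Reading round the ring gives C9, C6, C2, C8 and back to C9. Each substituted end is thus joined to the central carbon of the other copy: C9-C8 forms, and C6-C2 forms. Each substituted end also stays attached to its own central carbon: C9-C6 drops to a single bond, and C2-C8 drops to a single bond. Both oxygens remain doubly bonded to their carbons as drawn, so each central carbon ends up as a ring ketone carbon, and each substituted end becomes a ring carbon with four carbon neighbours. All four changes belong to this one step. How high is the saddle point on the way to this product?

Energies are electronic, at B3LYP-D3(BJ)/def2-SVP; the barrier is counted from the complex of the two partners; each number in a solvent rests on single points at the gas-phase geometries and is set against the gas phase; 0.5 kcal/mol or less counts as about the same. The calculation gives a barrier of 20.8 kcal/mol in the gas phase. The conductor-like model lowers the barrier by 6.0 kcal/mol in acetonitrile and lowers it by 3.1 kcal/mol in toluene. SMD lowers the barrier by 6.3 kcal/mol in acetonitrile and lowers it by 3.0 kcal/mol in toluene. Which of the two continuum models is used, the conductor-like one or SMD, moves the barrier by no more than 0.5 kcal/mol for either solvent. The charges are IAO charges. The labelled atoms are, as drawn, the substituted ends C9 and C2 and the central carbons C6 and C8, and at them C9-C8 and C6-C2 form while C9-C6 and C2-C8 drop to single bonds. The labelled atoms bear 0.19 e less charge, whatever its sign, at the transition state than at the reactant end of the path. Of every 100 steps computed alike whose labelled atoms bear over 0.10 e less charge, signs aside, at the transition state, acetonitrile in the conductor-like model lowers the barrier in 31, leaves it about the same in 35 and raises it in 34: this step is one of the 31 with the lower barrier; in SMD acetonitrile lowers this step's barrier.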